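The forecaster reasoned at first sight of `c1(ccccc1/[CH:5]=[CH:1]/C(=O)NCCC1CCN(Cc2ccccc2)CC1)O.[cH:2]1o[cH:7][cH:9][cH:8]1>>[C@H:7]12[C@H:5](c3c(O)cccc3)[C@@H:1](C(NCCC3CCN(CC3)Cc3ccccc3)=O)[C@@H:2](O2)[CH:8]=[CH:9]1` that the furan would make a poor diene, because it would have to give up the special stabilization of its ring on reaching the transition state.

The reaction is a Diels-Alder reaction.

The forecaster was given the drawings, the bonds that change, the method and what was asked, and no number. The substrate carries the amide carbonyl on C1 and the ortho-hydroxyphenyl ring on C5. In the furan, C7 and C2 are the ring carbons next to the oxygen, and C9 and C8 lie between them. Across the step C5-C7 and C1-C2 form, C1-C5, C7-C9 and C8-C2 turn into single bonds, and C9-C8 becomes double. In the product the ring oxygen bridges C7 and C2.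

The forecaster judged the alkene only modestly activated, since an amide would be a weak acceptor with its nitrogen lone pair feeding the carbonyl. It reasoned that the aryl ring on C5 would lose part of its conjugation with the double bond on pyramidalization. It thought the electron-rich aryl group would further reduce the electrophilicity of the alkene. The forecaster argued that contacts within the bound pair would have to be partly given up. All of these points were expected to push the barrier up.

The two new bonds were a harder call. The forecaster thought simple polarization by the carbonyl would favor attack at C5, but it judged that effect weak for an amide. The forecaster reasoned that C5 would be the harder terminus to reach, and that bond formation at C1 would let the aryl ring stabilize the electron deficiency or radical character developing at C5. It expected C1-C2 to be the shorter distance at the transition state and C5-C7 the longer.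

The neural network potential OrbMol v2 yielded the energies and coordinates. The potential approximates ωB97M-V/def2-TZVPD. A small network trained on related steps at the potential's target DFT level corrected geometries and energies alike. The scale is gas-phase electronic energy, from the complex of the two partners.

The climb comes out as a barrier of 26.1 kcal/mol. The blind forecast of 26.0 kcal/mol for the barrier lay 0.1 kcal/mol too low. The calculation also has a reaction energy that comes to -4.1 kcal/mol from start to end of the path. The barrier counts from a single arrangement and conformer of the partners, and a lower one is not ruled out.

Now the bonds themselves. Bond orders (Wiberg) and charges are those of GFN2-xTB. The transition state shows C5-C7 with a bond order of 0.38 in the transition state and C1-C2 with a bond order of 0.36. Between the alkene carbons sits C1-C5 with a bond order of 1.40. Around the furan ring the same structure has C7-C9 with a bond order of 1.29, C9-C8 with a bond order of 1.56 and C8-C2 with a bond order of 1.30. The substrate has taken up electron density at the saddle point, and the furan has given up electron density at the saddle point.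

The product side has a C5-C7 length of 1.57 Å at the end of the path and a C1-C2 distance of 1.57 Å at the product end of the path. The saddle point has C5-C7 at 2.08 Å. The guess of 2.26 Å for C5-C7 came out 0.18 Å too long. For the other new bond the optimised structure has a C1-C2 length of 2.12 Å at the transition state. The forecast of 2.10 Å for C1-C2 was 0.02 Å too short. The carbonyl group on the alkene lies away from the diene (exo), and the other approach is not told here.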